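Start with the drawn structures. Methanol, `C[OH:2]`, meets a nitroso compound, either `C[N:7]=[O:1]` or `NC(=O)[N:7]=[O:1]`. O2-N7 forms, H2-O1 forms and O2-H2 breaks, and the reacting atoms form a ring of four at the transition state. The products are `C[O:2][N:7](C)[OH:1]` and `C[O:2][N:7]([OH:1])C(N)=O`. The one thing changed is the group on N7, an atom that itself takes up a new bond: a methyl group in one member, a carbamoyl group in the other.

The forecaster reasoned that the methyl group would leave N7 only a middling electrophile. It reasoned that the carbonyl of the carbamoyl group would pull on the nitroso unit, and that the amino group would temper this pull. The bond from O2 to N7 should then develop with less effort in the carbamoyl member. The forecaster thought that O1 would stay basic enough to take up H2. The conjugation given up in the addition was expected to matter little. The forecaster expected the carbamoyl member to have the clearly lower barrier.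

A word on conventions: energies are given in electronic energy at ωB97M-V/def2-TZVP//B3LYP-D3(BJ)/def2-SVP in the gas phase, unless something else is named, and a barrier is counted from the complex of the two partners. The blind forecast that the carbamoyl member would have the lower barrier holds: the barrier in electronic energy above the complex of the two partners at ωB97M-V/def2-TZVP//B3LYP-D3(BJ)/def2-SVP in the gas phase for the methyl member, 49.4 kcal/mol, is higher than that for the carbamoyl member, 44.6 kcal/mol. As for the size of the effect, the blind forecast of 5.0 kcal/mol for the gap by which the carbamoyl member would lie below the other, both barriers taken in electronic energy above the complex of the two partners at ωB97M-V/def2-TZVP//B3LYP-D3(BJ)/def2-SVP in the gas phase, came out 0.2 kcal/mol too large, which counts as a hit. From one member to the other, the barrier in electronic energy above the complex of the two partners at ωB97M-V/def2-TZVP//B3LYP-D3(BJ)/def2-SVP in the gas phase of the carbamoyl member lies 4.8 kcal/mol below that of the methyl member.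

Now the transition states, taken bond by bond; the bond orders are of Wiberg's kind, in the IAO basis, at B3LYP-D3(BJ)/def2-SVP. The changed group stands on N7. The bond to ask about next is the one from O2 to N7: the share of its change in bond order that O2-N7 has made at the transition state of the methyl member, 64%, and the share of its change in bond order that N7-O2 has made at the transition state of the carbamoyl member, 69%, are about the same. Within each member, O2-N7 is further along than O2-H2 at the transition state of the methyl member, and N7-O2 is further along than O2-H2 at the transition state of the carbamoyl member. For the hydrogen leaving O2, the share of its change in bond order that O2-H2 has made at the transition state of the methyl member, 48%, and that at the transition state of the carbamoyl member, 43%, are about the same. For its arrival at O1, the share of its change in bond order that H2-O1 has made at the transition state of the methyl member, 46%, and the share of its change in bond order that O1-H2 has made at the transition state of the carbamoyl member, 43%, are about the same. The two halves of the hydrogen transfer can be set against each other: at the transition state of the methyl member, O2-H2 and H2-O1 are about equally far along, and O2-H2 and O1-H2 are about equally far along at the transition state of the carbamoyl member. On evenness, the calculation finds a synchronicity of 0.89 at the transition state of the methyl member and a synchronicity of 0.84 at the transition state of the carbamoyl member. On position along the path, the transition state is central in both members. At the end of the step, the reaction energy in electronic energy between the minima at the two ends of the path at ωB97M-V/def2-TZVP//B3LYP-D3(BJ)/def2-SVP in the gas phase for the carbamoyl member, 2.5 kcal/mol, is lower than that for the methyl member, 6.3 kcal/mol.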